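`C[C@:3]1(C2CCC2)[CH2:2][C:6](=O)[O:5]1`

A methyl group and a cyclobutyl group sit on C3, and a carbonyl group stands one atom away across the methylene carbon C2, in `C[C@:3]1(C2CCC2)[CH2:2][C:6](=O)[O:5]1>>C[C:3](C1CCC1)=[CH2:2].O=[C:6]=[O:5]`. As drawn, from left to right, this step is a loss of carbon dioxide from a beta-lactone ([2+2] cycloreversion to an alkene). The reactant holds two rings of four atoms each. One is the cyclobutyl ring, all carbon, attached to C3 by a single bond. The other contains the oxygen, and it runs from C3 to C2, on to C6, on to O5 and back to C3. C3 has four different neighbours: the methyl carbon, the cyclobutyl carbon, C2 and O5. It is a stereocentre and bears no hydrogen. C2 bears two hydrogens and links C3 to C6. C6 is the carbonyl carbon: it carries the oxygen outside the ring and is joined by single bonds to O5 and C2. O5 is the ring oxygen, with C3 on one side and C6 on the other. Two ring bonds break, C2-C6 and C3-O5. They are opposite sides of the ring, so the ring comes apart into two fragments of two atoms each. No bond forms between atoms that were not already joined. C2-C3 rises to a double bond, and so does O5-C6. The new alkene has C3 bearing the methyl and cyclobutyl groups and C2 as a terminal methylene, and C3 is no longer a stereocentre. In carbon dioxide, C6 bears two doubly bonded oxygens, O5 and the former carbonyl oxygen. Electronic energies in the gas phase, barriers from the reactant at its lowest located minimum; both levels on geometries from B3LYP-D3(BJ)/def2-SVP. The barrier of this step: 31.7 kcal/mol at B3LYP-D3(BJ)/def2-SVP; 28.5 kcal/mol at B3LYP-D3(BJ)/def2-TZVP; the move, -3.2 kcal/mol. The class's own record, 166 steps computed alike: a median move of -3.1 kcal/mol, eight of ten from -3.9 kcal/mol to -2.3 kcal/mol: this step lies inside that span. What to allow for on a next step of this class computed alike: 0.8 kcal/mol around the barrier at B3LYP-D3(BJ)/def2-SVP with the class's median added, as in eight of ten or more of these steps. On this step itself 31.7 kcal/mol with the median added gives 28.6 kcal/mol, 0.1 kcal/mol from the 28.5 kcal/mol at B3LYP-D3(BJ)/def2-TZVP: within that allowance.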